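`COC(=O)[N-:2]/[N+:4](C)=[N:5]/C.c1csc([C:9]#[CH:1])c1>>COC(=O)[N:2]1[N:4](C)[N:5](C)[C:9](c2cccs2)=[CH:1]1`

`COC(=O)[N-:2]/[N+:4](C)=[N:5]/C.c1coc([C:9]#[CH:1])c1>>COC(=O)[N:2]1[N:4](C)[N:5](C)[C:9](c2ccco2)=[CH:1]1`

One class holds both reactions shown: taken from left to right as drawn, either one is a 1,3-dipolar cycloaddition of an azimine to an alkyne.

One atom separates the two reactions: the five-membered ring on C9 holds sulfur in the 2-thienyl member and oxygen in the 2-furyl member. The left-hand side of each reaction holds two molecules. One is the azimine, a chain of three nitrogens with N4 in the middle. N2 carries a methoxycarbonyl group and a formal negative charge, N4 a methyl group and a formal positive charge, and N5 a methyl group, with a double bond between N4 and N5. The other is the alkyne, with a triple bond between C9 and C1; C1 carries a hydrogen atom and C9 carries the ring. The right-hand side of each reaction holds one molecule, with a new ring of five atoms: N2, N4, N5, C9 and C1. Two bonds are new there: N5-C9 and N2-C1. N5-N4 drops to a single bond. C9-C1 is a double bond on the right-hand side, and the formal charges on N2 and N4 are gone. The changed group sits directly on C9, an atom whose bonds change: on the alkyne carbon on the left-hand side, and on a carbon of the new ring on the right-hand side. Its sulfur or oxygen is bonded to the ring carbon attached to C9.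

Neither the kind of energy nor the medium changes: each number is an electronic reaction energy in the gas phase; a reaction energy is, for both members, the difference between the separate, relaxed molecules of the two sides, left-hand side subtracted from right-hand side; the same structures, those optimised at B3LYP-D3(BJ)/def2-SVP, are used at both levels; lower means more negative or less positive, and a lower member is named only where the two differ by more than 1.0 kcal/mol. At M06-2X/def2-TZVP the reaction energy of the 2-thienyl member is -62.4 kcal/mol and that of the 2-furyl member -63.8 kcal/mol; the two differ by 1.4 kcal/mol, with the 2-furyl member the lower. At ωB97M-V/def2-TZVP the 2-thienyl member shows a reaction energy of -64.5 kcal/mol, the 2-furyl member one of -65.3 kcal/mol: too close to call, the difference being 0.8 kcal/mol. Run the 2-furyl member's reaction forwards and the 2-thienyl member's backwards, on paper: the energy of that exchange is the 2-furyl member's reaction energy less the 2-thienyl member's. The shifts from M06-2X/def2-TZVP to ωB97M-V/def2-TZVP are -2.1 kcal/mol (the 2-thienyl member) and -1.5 kcal/mol (the 2-furyl member); the difference was -1.4 kcal/mol and becomes -0.8 kcal/mol: a change of 0.6 kcal/mol. Within the class (590 counted pairs from 390 reactions), by size, reaction energies shift by 2.8 kcal/mol in the median and differences change by 0.3 kcal/mol; eight in ten differences change by no more than 0.7 kcal/mol; for the 488 pairs that can be ranked at M06-2X/def2-TZVP, the ranking at ωB97M-V/def2-TZVP is the same in 459, reversed in none and too close to call in 29; the pairs counted for the class include this pair. If a further pair from the class is to be judged, the difference at M06-2X/def2-TZVP serves as the estimate at ωB97M-V/def2-TZVP, to within 0.7 kcal/mol eight times out of ten; the ranking is kept in 459 of 488 ranked pairs; for a single reaction energy the median shift is 2.8 kcal/mol: at least twice a difference's 0.3 kcal/mol; the counts compare one setting with the other and give no verdict on either level. In this pair the difference changes by 0.6 kcal/mol, within the rule's 0.7 kcal/mol; and a ranking is possible at M06-2X/def2-TZVP (the 2-furyl member lower) but not at ωB97M-V/def2-TZVP.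

How often such an estimate holds was counted on some computed cases of the class; for further cases it may hold less often.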